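`Br/[CH:7]=[CH:9]/[CH:6]=[CH2:8].C[C:4](C=O)=[CH2:1]`

How high is the barrier of the step below, and on which choices does the quoted number depend?

Answer: the structures come first. In the four-carbon chain, C7 carries the bromine and is bonded to C9, C9 is bonded to C6, and C8 is the methylene end next to C6. In the second molecule, C4 carries a methyl group and the formyl group, and C1 is the methylene end next to C4. The reaction as drawn is `Br/[CH:7]=[CH:9]/[CH:6]=[CH2:8].C[C:4](C=O)=[CH2:1]>>C[C@@:4]1(C=O)[CH2:8][CH:6]=[CH:9][C@H:7](Br)[CH2:1]1`. Two bonds form, C8-C4 and C7-C1, so a six-membered ring closes. C6-C9 rises to a double bond, while C8-C6, C9-C7 and C4-C1 each drop to a single bond. As drawn, from left to right, this step is a Diels-Alder reaction.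

The forecaster reasoned that the formyl group would make C1 the more electron-poor carbon. It reasoned that the bromine on C7 would place the larger frontier coefficient on C8. The forecaster judged that the best match would join C8 to C1; it judged that the drawn pairing would cost a little. The forecaster argued that C8-C4 would be hard to form, since C4 would become quaternary. The barrier should then lie somewhat above that of a simple diene with an unsubstituted enal. The forecaster expected a strongly downhill step from trading two pi bonds for two sigma bonds. It reasoned that the lost conjugation between C4-C1 and the carbonyl group would enter the balance as well.

The level is ωB97M-V/def2-TZVP//B3LYP-D3(BJ)/def2-SVP in the gas phase, the energies are given in electronic energy and a barrier is counted from the separated molecules, unless something else is named. The calculation gives a 20.4 kcal/mol barrier above the separated molecules, in electronic energy at ωB97M-V/def2-TZVP//B3LYP-D3(BJ)/def2-SVP in the gas phase. The blind forecast of 21.0 kcal/mol for the barrier in electronic energy above the separated molecules at ωB97M-V/def2-TZVP//B3LYP-D3(BJ)/def2-SVP in the gas phase turned out 0.6 kcal/mol too high, which counts as a hit.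

The separated molecules are one possible zero, and the two partners can also meet in a complex. The same saddle point carries a 19.4 kcal/mol barrier above the complex of the two partners, in electronic energy at ωB97M-V/def2-TZVP//B3LYP-D3(BJ)/def2-SVP in the gas phase. The two zeros can also be compared at the level of the geometry. The barrier in electronic energy at B3LYP-D3(BJ)/def2-SVP in the gas phase counted from the complex of the two partners and that counted from the separated molecules lie 0.3 kcal/mol apart, which counts as about the same. Keep basis-set superposition in mind: with a double-zeta basis, partners that sit close use each other's basis functions, so the complex and the saddle point both come out a few kcal/mol too low relative to the separated molecules.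

The next choice is the functional and basis set. Keeping the structures of the saddle point and of the minima on both sides as B3LYP-D3(BJ)/def2-SVP gave them, the barrier in electronic energy above the separated molecules in the gas phase is 13.6 kcal/mol at B3LYP-D3(BJ)/def2-SVP, 19.8 kcal/mol at M06-2X/def2-TZVP, 15.0 kcal/mol at PBE0-D3(BJ)/def2-TZVP and 20.4 kcal/mol at ωB97M-V/def2-TZVP. From B3LYP-D3(BJ)/def2-SVP to M06-2X/def2-TZVP//B3LYP-D3(BJ)/def2-SVP the barrier, counted from the separated molecules, rises by 6.2 kcal/mol; both barriers are in electronic energy in the gas phase. In the same way, from B3LYP-D3(BJ)/def2-SVP to PBE0-D3(BJ)/def2-TZVP//B3LYP-D3(BJ)/def2-SVP the barrier, counted from the separated molecules, rises by 1.4 kcal/mol; both barriers are in electronic energy in the gas phase.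

Solvent enters last, through four continuum models. The barrier, counted from the separated molecules, moves by 0.4 kcal/mol on the way from the gas phase into a conductor-like polarizable continuum model of acetonitrile, at B3LYP-D3(BJ)/def2-SVP, in electronic energy: the two values count as about the same. Next, the barrier, counted from the separated molecules, moves by 0.9 kcal/mol on the way from the gas phase into the SMD (solvation model based on density) continuum model of acetonitrile, at B3LYP-D3(BJ)/def2-SVP, in electronic energy: the two values count as about the same. Then the barrier, counted from the separated molecules, moves by 0.2 kcal/mol on the way from the gas phase into a conductor-like polarizable continuum model of toluene, at B3LYP-D3(BJ)/def2-SVP, in electronic energy: the two values count as about the same. Finally, the barrier, counted from the separated molecules, moves by 0.1 kcal/mol on the way from the gas phase into the SMD (solvation model based on density) continuum model of toluene, at B3LYP-D3(BJ)/def2-SVP, in electronic energy: the two values count as about the same.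

What remains is where the step leads. The path has a reaction energy of -39.8 kcal/mol between the minima at the two ends of the path, in electronic energy at ωB97M-V/def2-TZVP//B3LYP-D3(BJ)/def2-SVP in the gas phase. The same path has a reaction energy of -35.9 kcal/mol between the minima at the two ends of the path, in electronic energy at B3LYP-D3(BJ)/def2-SVP in the gas phase. The step shows a reaction energy of -44.7 kcal/mol between the separate, relaxed molecules of the two sides, in electronic energy at ωB97M-V/def2-TZVP//B3LYP-D3(BJ)/def2-SVP in the gas phase. The blind forecast of -34.0 kcal/mol for the reaction energy in electronic energy between the separate, relaxed molecules of the two sides at ωB97M-V/def2-TZVP//B3LYP-D3(BJ)/def2-SVP in the gas phase turned out 10.7 kcal/mol too high.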